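What barrier does `C[NH:6][NH:2][C:5](C)(C)[CH2:9]O>>C/[N:6]=[NH+:2]\[C-:5](C)C.O[CH3:9]` have in two kinds of calculation on one set of geometries, how does it stand among steps of its sort, and what do I allow for on a next one?

One bond has to be made and two have to be broken: C9-H6 forms, C5-C9 breaks and N6-H6 breaks. This step is classed by the bonds that change in it: a carbon-hydrogen bond forms, a carbon-carbon bond breaks, a hydrogen-nitrogen bond breaks and a nitrogen-nitrogen single bond becomes a double bond; the other members are steps that start from one molecule, taken from a public data set and computed anew, that share this pattern. The sorting looks at the changing bonds and at which of them share an atom, at nothing beyond in the molecule; the members hold up to 10 non-hydrogen atoms.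

Let us take the reactant atom by atom. It is a single open-chain molecule, a hydrazine whose backbone runs from N6 through N2 and C5 to C9. N6 carries a methyl group and H6. N2 carries one hydrogen and is joined to C5. C5 is a quaternary carbon, holding two methyl groups along with N2 and C9. C9 is a methylene carbon with a hydroxyl group on it, and it stands three bonds along the chain from N6. H6 starts on N6 and ends on C9.

The step gives two molecules. One is methanol, built from C9, its hydroxyl group and the new C9-H6 bond. The other is neutral overall, and what is new in it is a double bond between the two nitrogens, with no hydrogen left on N6, a formal positive charge on N2 and a formal negative charge on C5.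

Electronic energies in the gas phase, barriers from the minimum at the reactant end of the path; both levels on geometries from B3LYP-D3(BJ)/def2-SVP. +0.3 kcal/mol: by so much this step's barrier moves from B3LYP/def2-SVP, 66.3 kcal/mol, to B3LYP-D3(BJ)/def2-SVP, 66.6 kcal/mol. That move has a median of -0.4 kcal/mol in its class (57 steps computed alike) and runs from -0.9 kcal/mol to +0.3 kcal/mol in eight of ten: this step lies at the upper edge of that span. A small median move, -0.4 kcal/mol: the allowance is what to mind; take the barrier at B3LYP/def2-SVP of a next step computed alike and add the median of its class; the barrier at B3LYP-D3(BJ)/def2-SVP should lie within 0.7 kcal/mol of that: it held in eight of ten or more of these steps. Taken as it is, this step's barrier at B3LYP/def2-SVP misses the one at B3LYP-D3(BJ)/def2-SVP by 0.3 kcal/mol; the class's median added gives a sum of 65.9 kcal/mol, 0.7 kcal/mol away: within the allowance; here the barrier at B3LYP/def2-SVP taken as it is lies nearer than the sum. This step belongs to the 57 steps counted. This step's barrier is better taken from ωB97M-V/def2-TZVP, which on the same geometries gives 75.5 kcal/mol.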